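Take the starting molecule as it is drawn: `CC(C)(C)/C=N\[C-]=[NH2+]`, or, with labels on the atoms that matter, `C[C:4](C)(/[CH:6]=[N:8]\[C-:9]=[NH2+])[CH3:3]`. C4 is a quaternary carbon. It carries three methyl groups, one of them labelled C3, and its fourth neighbour is C6, a carbon with one hydrogen that is doubly bonded to N8. N8 is singly bonded to C9, and C9 is the odd atom in the drawing. It has only two neighbours, it bears the formal negative charge, and its second neighbour is an amino nitrogen drawn with a double bond to it and with the formal positive charge. There is no ring anywhere in the molecule. What does the opening step do with a carbon like C9 and a methyl group like C3? In step 1 C3-C9 forms and C3-C4 breaks.

That gives `CC(C)=C/N=C(\C)N`, with labels `C[C:4](C)=[CH:6]/[N:8]=[C:9](/N)[CH3:3]`. Hold this drawing next to the previous one. In this product the methyl carbon C3 is bonded to C9, which has three neighbours and no formal charge. The amino nitrogen is a plain, singly bonded amino group, and it is neutral as well. C4 bears two methyl groups. The drawn double bonds sit one position over: C4-C6 rises to a double bond, C6-N8 drops to a single bond, and N8 is drawn doubly bonded to C9. What results is a neutral, open unit of four atoms, carbon, carbon, nitrogen, carbon, with two double bonds and a single bond between them.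

What does it cost to shift a methyl group this way? At B3LYP-D3/TZVP in the gas phase, all energies are electronic energies, without zero-point or thermal corrections; a barrier counts from the molecule before its step, optimised on its own. Bond orders and charges are ours, at B3LYP-D3(BJ)/def2-SVP on the RGD1 data set's geometries; the energies, at B3LYP-D3/TZVP, are the set's own; it tied each saddle point to its reaction by a trained classifier and reports no path followed from any of them at a DFT level. The data set lists step 1 in the opposite direction: there the side told here as the reactant is listed as the product, and the barrier told here is counted from the data set's own energies of the saddle point and of that side. The climb for the methyl shift comes out as a barrier of 53.9 kcal/mol for step 1. Against it stands a reaction energy of -29.8 kcal/mol for step 1. For the way back the calculation finds a reverse barrier of 83.7 kcal/mol for step 1.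

Where does C3 stand between C4 and C9 at the saddle point? The optimised structure has 2.20 Å for C3-C4 and 2.28 Å for C3-C9 at the saddle point of step 1. Distances are one measure, and bond orders are another. The bond orders are of Wiberg's kind, in the IAO basis and the charges are IAO charges, at B3LYP-D3(BJ)/def2-SVP on the data set's geometries. On that measure the methyl carbon shows a bond order of 0.46 for C3-C4 at the saddle point of step 1 and a bond order of 0.39 for C3-C9. Two of the backbone bonds that are drawn differently on the two sides come with a bond order of 1.34 for C4-C6 and a bond order of 1.41 for C6-N8.

One atom, one label, from the first structure to the last: that is our bookkeeping. Among like atoms of a molecule the calculations do not say which one carries a label on.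

Now the second step, with `C[C:4](C)=[CH:6]/[N:8]=[C:9](\[CH3:3])N` as its reactant. In that molecule C4 and C9 are the two outer carbons of the four-atom unit, and each of them is one partner of a double bond. C4 bears two methyl groups; C9 bears the methyl carbon C3 and the amino group. What can two such outer carbons do with each other? In step 2 C9-C4 forms.

The result is `CC1(C)C=NC1(C)N`, with labels `C[C:4]1(C)[CH:6]=[N:8][C:9]1(N)[CH3:3]`. A ring has closed. It is a four-membered ring made of three carbons and one nitrogen. In the product C9 is a saturated carbon with four neighbours: C4, N8, the methyl carbon C3 and the amino nitrogen. C4 is quaternary, with its two methyl groups, C6 and C9 around it. The double bonds are redrawn too: C4-C6 drops to a single bond, C9-N8 drops to a single bond, and C6-N8 rises to a double bond, the one double bond of the product. No atom carries a formal charge.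

How high is the climb for closing this ring? The computed value is a barrier of 46.2 kcal/mol for step 2. The ring itself comes with a reaction energy of 23.2 kcal/mol for step 2. The way back, ring opening, carries a reverse barrier of 23.0 kcal/mol for step 2.

At the saddle point the reacting atoms form a ring of four atoms. How close are C4 and C9 there? The structure has a C9-C4 distance of 2.14 Å at the saddle point of step 2 and a bond order of 0.44 for C9-C4. The three other bonds around the ring show a bond order of 1.26 for C4-C6, a bond order of 1.63 for C6-N8 and a bond order of 1.17 for C9-N8.

From the first structure to the last, by the labels: C3-C9 and C9-C4 are there at the end and were not at the start; C3-C4 was there at the start and is not at the end.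

How do the two steps look when they are laid end to end on one energy scale? This chain is our joining of separate entries of the data set: one entry's product is the next entry's reactant, and its energies in the two entries agree within 0.05 kcal/mol. Whether a molecule would take this road is not something that the numbers say. On that common scale, the highest point of this chain is the saddle point of step 1, 53.9 kcal/mol above the starting molecule. As for the two barriers, step 1 has the largest barrier, 53.9 kcal/mol, which is also the largest rise to any later saddle point: judged by electronic energy, it is the slowest step of this chain. As for the closed ring, this chain ends 6.6 kcal/mol below the starting molecule. For the ring closure, the saddle point of step 2 lies 16.4 kcal/mol above the starting molecule: the product of step 1 lies 29.8 kcal/mol below the starting molecule, and step 2's barrier of 46.2 kcal/mol comes on top of that.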